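Which bonds change, and between which labelled atoms, in the step `C/[N:7]=[C:6](\c1ccccc1F)[O:3][c:4]1ccccc1>>C[N:7]([C:6](c1ccccc1F)=[O:3])[c:4]1ccccc1`?

As drawn, from left to right, this step is a Chapman rearrangement.

The answer starts from the groups on the reacting atoms. C6 is the central carbon of the reactant, and it has three partners: N7 through a double bond, O3 through a single bond, and a benzene ring that carries a fluorine atom on the ring carbon next to the point of attachment. N7 bears a methyl group besides its double bond to C6, and in the reactant it has no bond to any ring. O3 links C6 to C4, and C4 is a ring carbon of a phenyl group; the five other carbons of that ring bear hydrogen alone. The fluorine atom stands on the ring attached to C6, and it is on none of the reacting atoms. No atom of the reactant carries a formal charge. Both sides of the arrow show one molecule, made of the same atoms.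

Four bonds change, all among the atoms C4, O3, C6 and N7. C4-O3 breaks, and the phenyl group is no longer joined to oxygen. C4-N7 forms, a new bond from that same ring carbon to nitrogen. O3-C6 rises to a double bond, and C6-N7 drops to a single bond. The methyl group and the fluorinated ring stay on the atoms that bear them in the reactant. New in the product is an amide: C6 now bears a carbonyl oxygen, and N7 now bears a phenyl group.

Counted from the reactant at its lowest located minimum; in this class one molecule passes through the saddle point; all at B3LYP-D3(BJ)/def2-SVP in the gas phase, the geometries and harmonic frequencies too.

The energy that vibrations keep at absolute zero, the zero-point energy, differs between starting point and saddle point: that difference is added.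

The barrier goes from 40.2 kcal/mol in electronic energy to 38.7 kcal/mol with zero-point energy: by -1.5 kcal/mol.

Four in five of 127 counted reactions of the class show a correction from -1.9 kcal/mol to -1.4 kcal/mol, median -1.7 kcal/mol.

Taking 1.7 kcal/mol off the electronic barrier of each of these reactions gave the one with zero-point energy to within 0.3 kcal/mol in at least four cases in five: the margin to keep.

40.2 kcal/mol less 1.7 kcal/mol leaves 38.5 kcal/mol; computed: 38.7 kcal/mol; the gap, 0.2 kcal/mol, lies inside the margin.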